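A: Start with the drawing, `C/[C:2](O)=[N:5]/C[CH2:8][NH:4]O`. C2 carries a methyl group and a hydroxyl group and is double-bonded to N5. From N5 a chain of two methylene carbons runs to N4; the second of them is C8. N4 bears a hydrogen and a hydroxyl group.

B: And the product?

A: `C[C@:2](O)([N:5]1C[CH2:8]1)[NH:4]O`. N4 has left C8 and now sits on C2, with its hydroxyl group still attached. C8 is joined to N5, so a three-membered ring of N5 and the two methylene carbons closes. C2 now has four single bonds.

B: Then spell out the bonds.

A: N4-C2 forms and C8-N5 forms, while C8-N4 breaks. C2-N5 drops to a single bond.

B: Four atoms, each named twice. What shape does that give the saddle point?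

A: At the transition state the reacting atoms C2, N5, C8 and N4 form a ring of four atoms.

B: Where were the geometries found?

A: The saddle point and the minima on both sides were optimised at B3LYP-D3(BJ)/def2-SVP in the gas phase. Every other level is a single point on those geometries.

B: So the open questions are these: how high is the barrier, and how far does the number differ between the levels? State the convention before any energy.

A: The convention: unless something else is named, an energy here is an electronic energy at B3LYP-D3(BJ)/def2-SVP in the gas phase, and a barrier is counted from the minimum at the reactant end of the path.

B: Shifts before totals, please. Begin with the level that shares the basis set.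

A: For that one, set against B3LYP-D3(BJ)/def2-SVP, B3LYP/def2-SVP//B3LYP-D3(BJ)/def2-SVP raises the barrier, counted from the minimum at the reactant end of the path, by 1.4 kcal/mol, both in electronic energy in the gas phase.

B: Next the two levels on the other basis set.

A: In the same comparison, set against B3LYP-D3(BJ)/def2-SVP, M06-2X/def2-TZVP//B3LYP-D3(BJ)/def2-SVP raises the barrier, counted from the minimum at the reactant end of the path, by 4.1 kcal/mol, both in electronic energy in the gas phase.

B: And the remaining one?

A: There, set against B3LYP-D3(BJ)/def2-SVP, ωB97M-V/def2-TZVP//B3LYP-D3(BJ)/def2-SVP raises the barrier, counted from the minimum at the reactant end of the path, by 2.0 kcal/mol, both in electronic energy in the gas phase.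

B: Now the barriers themselves, in that order.

A: For this four-atom exchange, on the geometries optimised at B3LYP-D3(BJ)/def2-SVP, the saddle point's and those of the minima on both sides, the barrier in electronic energy above the minimum at the reactant end of the path in the gas phase comes to 76.0 kcal/mol at B3LYP-D3(BJ)/def2-SVP, 77.4 kcal/mol at B3LYP/def2-SVP, 80.1 kcal/mol at M06-2X/def2-TZVP and 78.0 kcal/mol at ωB97M-V/def2-TZVP.

B: What about the energy between the two minima? Take the geometry's own level to start.

A: The computed value is a reaction energy of 23.7 kcal/mol in electronic energy between the minima at the two ends of the path at B3LYP-D3(BJ)/def2-SVP in the gas phase.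

B: And the single points?

A: The aziridine product comes out with a reaction energy of 24.1 kcal/mol in electronic energy between the minima at the two ends of the path at B3LYP/def2-SVP//B3LYP-D3(BJ)/def2-SVP in the gas phase.

B: Go on.

A: Then comes a reaction energy of 16.9 kcal/mol in electronic energy between the minima at the two ends of the path at M06-2X/def2-TZVP//B3LYP-D3(BJ)/def2-SVP in the gas phase.

B: The remaining level?

A: It yields a reaction energy of 19.1 kcal/mol in electronic energy between the minima at the two ends of the path at ωB97M-V/def2-TZVP//B3LYP-D3(BJ)/def2-SVP in the gas phase.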